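`c1ccc(O[C@H:9]([CH2:7][CH:6]=[CH2:8])[CH:3]=[CH2:4])cc1>>c1ccc(O/[CH:9]=[CH:3]/[CH2:4][CH2:8][CH:6]=[CH2:7])cc1`

`CC(C)(C)O[C@@H:9]([CH2:7][CH:6]=[CH2:8])[CH:3]=[CH2:4]>>CC(C)(C)O/[CH:9]=[CH:3]/[CH2:4][CH2:8][CH:6]=[CH2:7]`

Read from left to right, both reactions drawn here are of one class: each is a Cope rearrangement.

The single change between the two structures lies on C9: the phenoxy member carries a phenoxy group there, the tert-butoxy member a tert-butoxy group. In the phenoxy member the oxygen on C9 is bonded to a benzene ring; in the tert-butoxy member it is bonded to a carbon that bears three methyl groups. Each reactant is an open chain of six carbons, running C4, C3, C9, C7, C6, C8, with a terminal double bond at each end, C3-C4 and C8-C6. The same bonds change in both reactions. C7-C9, the middle bond of the chain, breaks, and the changed group stands directly on C9, one end of that bond. C8-C4 forms between the two ends of the chain. C6-C7 rises to a double bond, and C9-C3 rises to a double bond. C8-C6 drops to a single bond, and C3-C4 drops to a single bond. Each product is a new open chain of six carbons and an enol ether: the oxygen stays on C9, the C9-C3 double bond is drawn trans, and C6-C7 is a terminal double bond.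

Every barrier below is an electronic energy at B3LYP-D3(BJ)/def2-SVP; the energies in both media rest on the geometries optimised in the gas phase; gaps of 1.0 kcal/mol or less are left uncalled; a barrier means, for both members, the height above the reactant at its lowest located minimum. In the gas phase the calculation gives 31.8 kcal/mol for the phenoxy member and 31.1 kcal/mol for the tert-butoxy member; at 0.7 kcal/mol apart the two are too close to call. The phenoxy member comes to a barrier of 31.9 kcal/mol in a conductor-like polarizable continuum model of acetonitrile, the tert-butoxy member to one of 30.7 kcal/mol: the tert-butoxy member has the lower one, by 1.2 kcal/mol. Between the gas phase and the conductor-like model of acetonitrile the two barriers move by +0.1 kcal/mol (the phenoxy member) and -0.4 kcal/mol (the tert-butoxy member); the tert-butoxy member's barrier less the phenoxy member's makes a gap of -0.7 kcal/mol before the change and of -1.2 kcal/mol after, a move of 0.5 kcal/mol. Across 249 counted pairs of 192 reactions in this class, the sizes of the moves have these medians: 0.2 kcal/mol for a barrier, 0.3 kcal/mol for a gap; for eight of ten gaps the move is 0.5 kcal/mol or less; the order that is called in the gas phase, in 150 pairs, stands in the conductor-like model of acetonitrile in 144, is turned round in none and is too close to call in 6; the count holds this pair too. When a further pair of the class is taken up, the gap in the gas phase carries over to the conductor-like model of acetonitrile as it is, within 0.5 kcal/mol in eight cases of ten; a barrier by itself moves by 0.2 kcal/mol in the median, no further than a gap (0.3 kcal/mol); what is counted is how the change of medium carries through a pair, not the error of the continuum model. Here the gap moves by 0.5 kcal/mol and so lies within the 0.5 kcal/mol that eight of ten keep; in the gas phase the two are too close to call; in the conductor-like model of acetonitrile the tert-butoxy member has the lower barrier.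

How often such an estimate holds was counted on some computed cases of the class; for further cases it may hold less often.

Outside that comparison, on the same geometries, the more reliable ωB97M-V/def2-TZVP gives gas-phase barriers of 39.0 kcal/mol for the phenoxy member and 37.9 kcal/mol for the tert-butoxy member.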